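Study notes, one pair of furan cycloadditions. Start with the drawing. Both reactions use the same diene, `CO[c:8]1o[cH:1][cH:3][cH:2]1`, a five-membered ring whose oxygen is flanked by C8 and C1. The methoxy group sits directly on C8, and C1 carries a hydrogen. The two aldehydes are `COC(=O)OC[CH:9]=[O:5]` for the methoxycarbonyloxy member and `c1coc(C[CH:9]=[O:5])c1` for the 2-furyl member. In each, C9 is the carbonyl carbon, O5 is its oxygen, and C9 is joined to a methylene. That methylene bears the varied group: the oxygen of a methyl carbonate in one member, a furan ring through one of its ring carbons in the other. The change stands one atom away from C9, and no reacting atom carries it.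

The reaction as drawn for the methoxycarbonyloxy member is `CO[c:8]1o[cH:1][cH:3][cH:2]1.COC(=O)OC[CH:9]=[O:5]>>COC(=O)OC[C@H:9]1[C@:8]2(OC)O[C@@H:1]([CH:3]=[CH:2]2)[O:5]1`. C8-C9 and C1-O5 form. C9-O5 drops to a single bond, C8-C2 and C3-C1 drop to single bonds, and C2-C3 rises to a double bond.

The forecaster reasoned that the barrier would be governed by how electrophilic C9 is. It thought the furan ring roughly neutral toward the carbonyl. The forecaster expected the carbonate oxygen to pull electron density from the carbonyl and to make C9 a better acceptor for the diene. The forecaster expected the methoxycarbonyloxy member to have the lower barrier, and it guessed a size for the gap.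

For the energies, the level is ωB97M-V/def2-TZVP//B3LYP-D3(BJ)/def2-SVP in the gas phase, the energies are given in electronic energy and a barrier is counted from the separated molecules, unless something else is named. On the order of the two barriers, the blind forecast that the methoxycarbonyloxy member would have the lower barrier holds: the barrier in electronic energy above the separated molecules at ωB97M-V/def2-TZVP//B3LYP-D3(BJ)/def2-SVP in the gas phase for the 2-furyl member, 22.7 kcal/mol, is higher than that for the methoxycarbonyloxy member, 21.1 kcal/mol. In the calculation, the barrier in electronic energy above the separated molecules at ωB97M-V/def2-TZVP//B3LYP-D3(BJ)/def2-SVP in the gas phase of the methoxycarbonyloxy member lies 1.6 kcal/mol below that of the 2-furyl member. The blind forecast of 1.5 kcal/mol for the gap by which the methoxycarbonyloxy member would lie below the other, both barriers taken in electronic energy above the separated molecules at ωB97M-V/def2-TZVP//B3LYP-D3(BJ)/def2-SVP in the gas phase, came out 0.1 kcal/mol too small, which counts as a hit.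

Next, the transition state of each member. Both members have an endo transition state, with the reacting atoms in a ring of six atoms. The methylene with the varied group is bonded to C9. The bond to ask about is C8-C9, and then C1-O5. Bond orders are Wiberg bond orders in the IAO basis, at B3LYP-D3(BJ)/def2-SVP. The two members are about the same in the C8-C9 distance, the C1-O5 distance, the share of its change in bond order that C8-C9 has made and the share of its change in bond order that C1-O5 has made, all at the transition state. For the 2-furyl member on its own, at the transition state of the 2-furyl member, C1-O5 is less advanced than C8-C9. As for where each saddle point sits, the transition state is central in both members.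

The step ends in the products `COC(=O)OC[C@@H]1O[C@@H]2C=C[C@@]1(OC)O2` and `CO[C@]12C=C[C@H](O[C@@H]1Cc1ccco1)O2`. For the energy of the whole step, the reaction energy in electronic energy between the separate, relaxed molecules of the two sides at ωB97M-V/def2-TZVP//B3LYP-D3(BJ)/def2-SVP in the gas phase for the 2-furyl member, -3.5 kcal/mol, is higher than that for the methoxycarbonyloxy member, -5.1 kcal/mol. Back to the two barriers, the barrier in electronic energy above the separated molecules at B3LYP-D3(BJ)/def2-SVP in the gas phase for the methoxycarbonyloxy member, 17.9 kcal/mol, is lower than that for the 2-furyl member, 20.6 kcal/mol.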